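Let us put the fork on the board. Both paths begin from a small ring, `CC(C)(C)[C@@H]1C(=O)C=C1Cl`: four ring atoms, among them a ketone carbonyl carbon, a ring double bond with a chlorine on it, and a saturated carbon that carries a tert-butyl group and a hydrogen. We write out both reactions with their labels, the E-alkene path as `CC(C)(C)[C@@H:9]1[C:4](=O)[CH:7]=[C:5]1Cl>>CC(C)(C)/[CH:9]=[C:5](/Cl)[CH:7]=[C:4]=O` and the Z-alkene path as `CC(C)(C)[C@H:9]1[C:4](=O)[CH:7]=[C:5]1Cl>>CC(C)(C)/[CH:9]=[C:5](\Cl)[CH:7]=[C:4]=O`. The two starting rings are drawn as mirror images, but either enantiomer can take either path.

We read the labels off together. C9 carries the tert-butyl group, C4 is the carbonyl carbon, C7 is the ring carbon with a hydrogen on it, and C5 bears the chlorine. C9 is bonded to both C4 and C5, and C7 is bonded to both C4 and C5.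

Before we talk about these bonds, a word on terms. By bond order is meant the Wiberg bond order in the IAO basis, by charge the IAO charge, at B3LYP-D3(BJ)/def2-SVP.

Now the drawing. C4-C9 breaks, and with that the ring is gone. C5-C9 rises to a double bond. C4-C7 rises to a double bond, and this gives the ketene end of the chain. C7-C5 drops to a single bond.

All of this is the same on both paths, and the fork lies elsewhere. It lies in the name of the new alkene at C5-C9. One path ends at `CC(C)(C)/C=C(/Cl)C=C=O`, the other at `CC(C)(C)/C=C(\Cl)C=C=O`, and the two drawings differ in the arrangement around that double bond.

What is open, then? How high is the barrier on each path? Which path has the lower one, and by how much? At the transition state, how far has C4-C9 come on each path, and what are the charges on its two carbons? And how do the two end points compare?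

We need energies from here on. Unless something else is named, an energy here is an electronic energy at ωB97M-V/def2-TZVP on geometries from B3LYP-D3(BJ)/def2-SVP in the gas phase and a barrier is counted from the reactant at its lowest located minimum.

We take the E-alkene path and follow the ring opening up to its transition state. There the calculation has a barrier of 28.5 kcal/mol in electronic energy above the reactant at its lowest located minimum at B3LYP-D3(BJ)/def2-SVP in the gas phase on the E-alkene path.

Now we go back to the ring and follow the Z-alkene path, with C4-C9 as the bond that breaks once again. This path shows a barrier of 24.3 kcal/mol in electronic energy above the reactant at its lowest located minimum at B3LYP-D3(BJ)/def2-SVP in the gas phase on the Z-alkene path.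

We set the two transition states side by side on the board. From the E-alkene path to the Z-alkene path the barrier in electronic energy above the reactant at its lowest located minimum at ωB97M-V/def2-TZVP//B3LYP-D3(BJ)/def2-SVP in the gas phase goes down by 3.7 kcal/mol, from 31.6 kcal/mol to 27.9 kcal/mol.

That brings us to the verdict of the calculation: the Z-alkene path is favoured over the E-alkene path, of the paths computed.

Next we look inside the two transition states, at the breaking bond and at its two ends, the carbonyl carbon C4 and the tert-butyl carbon C9. The two paths are about the same in the share of its change in bond order that C4-C9 has made, the charge on C4 and the charge on C9, all at the transition state.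

Our last question concerns the end points, the ring on one side and the open chain with its ketene on the other. Here the reaction energy in electronic energy between the reactant and the product, each at its lowest located minimum at ωB97M-V/def2-TZVP//B3LYP-D3(BJ)/def2-SVP in the gas phase on the E-alkene path, 3.2 kcal/mol, and that on the Z-alkene path, 2.7 kcal/mol, are about the same.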